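The reaction as drawn is `C/[CH:7]=[C:9](/C(=[OH+])[CH:1]=[CH2:2])C(F)(F)F>>C[C@@H:7]1[CH2:2][CH+:1]C(O)=[C:9]1C(F)(F)F`. On the left, C7 bears one hydrogen and a methyl group, and its double-bond partner C9 bears a trifluoromethyl group and no hydrogen. Next to C9 stands an unlabelled carbon carrying the protonated carbonyl oxygen, which holds the formal positive charge of the reactant. The same carbon carries the other arm: C1, with one hydrogen, double-bonded to C2, a terminal methylene group. The reactant is thus a protonated divinyl ketone with substituents on one vinyl arm alone: the methyl group at the terminal carbon C7 and the trifluoromethyl group at the inner carbon C9. The other arm, C1 and C2, carries hydrogen only. As drawn, from left to right, this step is a Nazarov cyclisation. Five carbons run in one chain, from C2 through C1, the oxygen-bearing carbon and C9 to C7, and the termini of that chain are C2 and C7. One new bond, C2-C7, forms between those termini, so a ring closes. The product is a five-membered carbon ring. Its members in order are C7, C2, C1, the oxygen-bearing carbon and C9. No bond of the carbon skeleton is lost. C2-C1 drops to a single bond, and C9-C7 drops to a single bond. C2 remains a methylene group, now inside the ring and tied to C1 and C7. C7 keeps its methyl group and its hydrogen, and with four different neighbours it is a stereocentre as drawn. C9 keeps its trifluoromethyl group and, in the product, is double-bonded to the oxygen-bearing carbon. That carbon now carries a neutral hydroxyl group, its bond to oxygen being single as drawn. The formal positive charge stands on C1 in the product, and C1 retains its one hydrogen between C2 and the hydroxyl-bearing carbon. The trifluoromethyl group thus sits directly on a carbon of the ring double bond, and the methyl group sits on C7, an end of the new bond.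

A bond's progress is the share made of its change in Wiberg bond order from end to end of the path; the energies, electronic, in the gas phase, at B3LYP-D3(BJ)/def2-SVP, count from the minimum at the reactant end of the path. 18.6 kcal/mol is the barrier, +1.5 kcal/mol the reaction energy. At the saddle point C2-C7 measures 2.03 Å (bond order 0.47). At the saddle point the forming bond has come 46% of its way; its class, 48 steps computed alike, has a median of 43%, with eight of ten from 32% to 51%: this step lies inside that span. Halved at the median of their reaction energies, -4.2 kcal/mol, these steps show a median of 36% at the saddle points of the half with the lower reaction energies and of 48% in the other half: in this class the bonds have come less far at the saddle points of the steps with the lower reaction energies; this step is of the half with the higher reaction energies. Its class beside two others computed alike, in the order of their median reaction energies; each gives that median and the median of how far the bonds have come at the saddle points: a 1,3-dipolar cycloaddition of a nitrile oxide to an alkene, 1,474 steps: -34.6 kcal/mol, 26%; a [2+2] cycloaddition of two ketenes to a 4-alkylidene beta-lactone (the diketene type), 245 steps: -30.7 kcal/mol, 33%; this step's class, 48 steps: -4.2 kcal/mol, 43%. Eight of ten or more of the steps of this step's class keep within 11 points of its median; allow for as much on a next step of the class; less far the lower that next step's reaction energy. At the more reliable ωB97M-V/def2-TZVP the median reaction energy for the 1,3-dipolar cycloaddition of a nitrile oxide to an alkene would be about -45 kcal/mol in place of -34.6 kcal/mol.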